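`CC(=O)[CH:1]=[N+:4]=[N-:7].CN(C)[CH:6]=[CH2:8]`

Look at the ring of atoms in which the bonds change: C1, N4, N7, C8 and C6, five reacting atoms in a ring at the saddle point, with the acetyl carbonyl group s-trans to the reacting C1-N4 double bond. Where do they come from? Three belong to `CC(=O)[CH:1]=[N+:4]=[N-:7]`, where C1 carries the acetyl group and a hydrogen, N4 bears the formal positive charge and N7, the end of the chain, the formal negative one. The other two belong to `CN(C)[CH:6]=[CH2:8]`, where C6 carries the dimethylamino group and C8 is the methylene end.

Now read the whole step, `CC(=O)[CH:1]=[N+:4]=[N-:7].CN(C)[CH:6]=[CH2:8]>>CC(=O)[C@@H:1]1[N:4]=[N:7][CH2:8][C@H:6]1N(C)C`. Which bonds are new? C1-C6 forms and N7-C8 forms, one at each end of the three-atom chain. What happens to the rest? C1-N4 drops to a single bond, and C6-C8 drops to a single bond as well. In the product `CC(=O)[C@@H]1N=NC[C@H]1N(C)C` you find a five-membered ring, with the acetyl group and the dimethylamino group on neighbouring ring carbons.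

You now want the height of the saddle point, and a height needs a convention. For what comes next, the level is B3LYP-D3(BJ)/def2-SVP in the gas phase and the energies are given in electronic energy, unless something else is named; a barrier is counted from the separated molecules. The saddle point and the minima on both sides were optimised there, and every other level is a single point on those geometries.

So here are the open questions. What does the barrier become when you keep these geometries and change the level? Which way does each change go, and by how much?

Take the shifts one level after another. In electronic energy in the gas phase, the change from B3LYP-D3(BJ)/def2-SVP to ωB97X-D/6-311+G(d,p)//B3LYP-D3(BJ)/def2-SVP raises the barrier, counted from the separated molecules, by 4.0 kcal/mol. Then keep the name of that method and take the other basis set: in electronic energy in the gas phase, the change from B3LYP-D3(BJ)/def2-SVP to ωB97X-D/def2-TZVP//B3LYP-D3(BJ)/def2-SVP raises the barrier, counted from the separated molecules, by 6.5 kcal/mol.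

And how high is the barrier itself at each of the three? Stated in that same order of levels, on the geometries optimised at B3LYP-D3(BJ)/def2-SVP, the saddle point's and those of the minima on both sides, the barrier in electronic energy above the separated molecules in the gas phase comes to 16.1 kcal/mol at B3LYP-D3(BJ)/def2-SVP, 20.1 kcal/mol at ωB97X-D/6-311+G(d,p) and 22.7 kcal/mol at ωB97X-D/def2-TZVP.

One thing is left to ask: what does the ring closure give back, from the two separate molecules to the product? For the geometry's own level the calculation finds a -20.0 kcal/mol reaction energy in electronic energy between the separate, relaxed molecules of the two sides at B3LYP-D3(BJ)/def2-SVP in the gas phase. The second level has a -26.6 kcal/mol reaction energy in electronic energy between the separate, relaxed molecules of the two sides at ωB97X-D/6-311+G(d,p)//B3LYP-D3(BJ)/def2-SVP in the gas phase. With the third you get a -23.3 kcal/mol reaction energy in electronic energy between the separate, relaxed molecules of the two sides at ωB97X-D/def2-TZVP//B3LYP-D3(BJ)/def2-SVP in the gas phase.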